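A: Start with what is drawn. The reactant is `NC[C@H](N)C=O`, with labels `N[CH2:8][C@H:1](N)[CH:5]=O`. C1 carries an amino group and the aldehyde carbon C5. Its neighbour C8 is a methylene carbon with an amino group of its own, and H8 is one of the hydrogens on C8.

B: And the products?

A: `N/[CH:8]=[CH:1]\N` and `[CH2:5]=O`. The C8-H8 bond breaks and the C5-H8 bond forms. The C1-C5 bond breaks. C1-C8 rises to a double bond. The reacting atoms H8, C8, C1 and C5 make a ring of four atoms at the transition state.

B: What would one expect from that alone?

A: A forecaster who saw only the structures reasoned that the tight four-membered array should make the barrier large. The forecaster thought that H8 should be hydride-like next to the amino nitrogen on C8. It reasoned that the aldehyde carbon should accept such a hydrogen readily.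

B: That bears on sequence.

A: Yes. The forecaster expected the hydrogen transfer to run first and the carbon-carbon cleavage to come afterwards. It reasoned that positive charge on C8 would be steadied by its amino group, and that the electrons of the breaking bond would then flow into the new double bond. The forecaster concluded that the path should look like two successive events. It expected a transition state midway, since the hydrogen would be partly transferred there. The forecaster thought that charge separation without solvent should keep the barrier up, while it expected the hydride-like donor and the accepting carbon to bring it down somewhat.

B: Then walk the path. Conventions, please.

A: For the energies, what follows is electronic energy at B3LYP-D3(BJ)/def2-SVP in the gas phase wherever nothing else is named, with each barrier counted from the minimum at the reactant end of the path. For the bonds, charges are IAO charges and bond orders are Wiberg bond orders in the IAO basis.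

B: Where do the three bonds around H8 and C5 stand at the start of the stretch?

A: The calculation gives a clear view there: at 1% of the stretch of the path in which the bonds change the electronic energy at B3LYP-D3(BJ)/def2-SVP in the gas phase is 18.2 kcal/mol above the minimum at the reactant end of the path, with C5-H8 at 1.90 Å (bond order 0.05), C8-H8 at 1.13 Å (0.88), C1-C5 at 1.54 Å (0.94).

B: How do the two bonds to H8 relate?

A: In the calculation, along the path C8-H8 and C5-H8 change together. For the carbon-carbon bond, along the path C8-H8 changes before C1-C5.

B: And the forecaster's sequence?

A: On the sequence: the blind forecast that C5-H8 would change before C1-C5 along the path holds: along the path C1-C5 lags behind C5-H8.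

B: Where is the top?

A: According to the calculation, the transition state lies at 32% of the stretch of the path in which the bonds change. On its position: the blind forecast that the transition state would be central holds: judged by how far the bond changes have come, the transition state is central.

B: How high is it?

A: The calculation gives a 50.6 kcal/mol barrier in electronic energy above the minimum at the reactant end of the path at B3LYP-D3(BJ)/def2-SVP in the gas phase. A second treatment on the same geometry gives a 56.1 kcal/mol barrier in electronic energy above the minimum at the reactant end of the path at ωB97M-V/def2-TZVP//B3LYP-D3(BJ)/def2-SVP in the gas phase.

B: Set against the forecast?

A: On the height: the blind forecast of 50.0 kcal/mol for the barrier in electronic energy above the minimum at the reactant end of the path at B3LYP-D3(BJ)/def2-SVP in the gas phase came out 0.6 kcal/mol too low, which counts as a hit.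

B: Now the product end. Look at C1-C5 and at what remains between C8 and H8.

A: The calculation places the atoms as follows near the end: at 98% of the stretch of the path in which the bonds change the electronic energy at B3LYP-D3(BJ)/def2-SVP in the gas phase is 26.1 kcal/mol above the minimum at the reactant end of the path, with C5-H8 at 1.12 Å (bond order 0.91), C8-H8 at 2.46 Å (0.00), C1-C5 at 2.27 Å (0.20).

B: What about the shape of the path as a whole?

A: On the shape: the blind forecast that the path would run in two stages does not hold: the path runs in one stage.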